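What the forecaster could see was the two structures, the bonds that change, the level, the medium and the question; what it could not see was any number of the calculation. Let us put the same drawing on our board. Here is the step, with labels on the reacting atoms: `CC(C)[C:7]([C:5]1=[C:3]([CH3:4])CCC1)=[O:9]>>CC(C)/[C:7](=[C:5]1\CCC[C:3]1=[CH2:4])[OH:9]`.

The step drawn here, read from left to right, is a [1,5] sigmatropic shift of hydrogen from a methyl group, cis to the carbonyl group, to the oxygen of an enone or enal, giving a dienol.

Let us read the drawing slowly. The ketone on the left contains a five-membered ring. Its ring double bond joins C3 and C5. C3 bears the methyl carbon C4, and we will call one hydrogen of that methyl group H4. C5 bears the carbonyl carbon C7, which holds O9 and an isopropyl group. H4 starts on C4 and ends on O9, so H4-C4 breaks and H4-O9 forms. In the drawn product C4-C3 rises to a double bond and C5-C7 rises to a double bond, while C3-C5 drops to a single bond and C7-O9 drops to a single bond.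

The forecaster reasoned that the hydrogen would have to bridge a long distance between C4 and O9. It expected H4-C4 to be essentially broken on the way across. The forecaster concluded with one figure for the barrier on that account. The forecaster judged the step to be uphill, from a stabilized conjugated ketone to a dienol with a less substituted exocyclic double bond. The forecaster reasoned that an uphill step should have a late transition state, with the hydrogen already closer to oxygen than to carbon. It guessed one length for H4-C4 and one for H4-O9 to go with that picture.

Now we turn to the calculation. It locates a saddle point with a single imaginary frequency of 1746i cm-1. The path runs in one stage.

We take the carbon end of the moving hydrogen, and we start from H4-C4 at 1.11 Å at the reactant end of the path. The optimised saddle point has H4-C4 at 1.41 Å at the transition state: the forecast of 1.38 Å for H4-C4 proved 0.03 Å too short, which counts as a hit.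

On the oxygen side the same structure shows H4-O9 at 1.23 Å. The forecast of 1.22 Å for H4-O9 proved 0.01 Å too short, which counts as a hit. Where the hydrogen comes to rest, the calculation has H4-O9 at 0.97 Å at the product end of the path.

What motion carries H4 across? H4-O9 makes up 54% of the stretching of the two forming and breaking bonds in the imaginary mode, and H4-C4 makes up 46% of the stretching of the two forming and breaking bonds in the imaginary mode.

Before we read any bond strengths off the saddle point, we fix our ruler: the charges are IAO charges and the bond orders are of Wiberg's kind, in the IAO basis, at B3LYP-D3(BJ)/def2-SVP. For the two bonds to the moving hydrogen we read H4-C4 with a bond order of 0.42 at the transition state and H4-O9 with a bond order of 0.43. Along the carbon frame we read C4-C3 with a bond order of 1.37 and C3-C5 with a bond order of 1.36. At the oxygen end of the frame stand C5-C7 with a bond order of 1.35 and C7-O9 with a bond order of 1.39.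

How far has H4 come at the saddle point? H4-C4 stands at 57% of its change in bond order, and H4-O9 stands at 53% of its change in bond order. The two forming and breaking bonds have made 55% of their change in bond order on average. The blind forecast that the transition state would be late does not hold: the saddle point is central. At the transition state, H4-C4 and H4-O9 are about equally far along.

Next we look at where the charge sits, atom by atom. For the moving atom we set H4 with a charge of 0.14 e at the reactant end of the path beside H4 with a charge of 0.27 e at the transition state. For the methyl carbon we have C4 with a charge of -0.40 e at the reactant end of the path beside C4 with a charge of -0.47 e at the transition state. For the carbonyl oxygen we have O9 with a charge of -0.43 e at the reactant end of the path beside O9 with a charge of -0.44 e at the transition state.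

That leaves the energy, and we agree on how to read it: unless the sentence names something else, read every energy as electronic energy at ωB97M-V/def2-TZVP on geometries from B3LYP-D3(BJ)/def2-SVP in the gas phase and every barrier as measured from the minimum at the reactant end of the path. The two ends of the path come with a 13.6 kcal/mol reaction energy in electronic energy between the minima at the two ends of the path at ωB97M-V/def2-TZVP//B3LYP-D3(BJ)/def2-SVP in the gas phase.

What do continuum surroundings do to the climb? At B3LYP-D3(BJ)/def2-SVP, in electronic energy, a conductor-like polarizable continuum model of acetonitrile in place of the gas phase raises the barrier, counted from the reactant at its lowest located minimum, by 1.3 kcal/mol. At B3LYP-D3(BJ)/def2-SVP, in electronic energy, a conductor-like polarizable continuum model of toluene in place of the gas phase moves the barrier, counted from the reactant at its lowest located minimum, by 0.7 kcal/mol: the two values count as about the same. At B3LYP-D3(BJ)/def2-SVP, in electronic energy, the SMD (solvation model based on density) continuum model of toluene in place of the gas phase moves the barrier, counted from the reactant at its lowest located minimum, by 0.6 kcal/mol: the two values count as about the same.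

Now for the height of the saddle point itself, across the methods we have on the board. One set of structures, the saddle point and the minima on both sides as optimised at B3LYP-D3(BJ)/def2-SVP, gives a barrier in electronic energy above the minimum at the reactant end of the path in the gas phase of 29.2 kcal/mol at B3LYP-D3(BJ)/def2-SVP, 34.4 kcal/mol at M06-2X/6-31G(d), 31.7 kcal/mol at M06-2X/def2-TZVP, 32.9 kcal/mol at ωB97X-D/6-311+G(d,p) and 32.3 kcal/mol at ωB97M-V/def2-TZVP. The blind forecast of 37.0 kcal/mol for the barrier in electronic energy above the minimum at the reactant end of the path at ωB97M-V/def2-TZVP//B3LYP-D3(BJ)/def2-SVP in the gas phase proved 4.7 kcal/mol too high.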